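Let us start with what is drawn on the board. The reactant is `C=[C:4]([C:3](C)=O)[C:7](N)=[CH2:9]`. C4 carries three things: a terminal methylene group, the acetyl group through its carbonyl carbon C3, and C7. C7 in turn bears the amino group and is doubly bonded to the methylene carbon C9. The product is `C=[C:4]=[C:7](N)[CH2:9][C:3](C)=O`, where the acetyl group sits on C9 and the carbons running through C4 and C7 are cumulated. Reading one drawing against the other, C3-C9 forms and C3-C4 breaks. C4-C7 rises to a double bond, and C7-C9 drops to a single bond. The reacting atoms C3, C4, C7 and C9 make a ring of four atoms at the transition state.

What would one expect from the drawings alone? The forecaster reasoned that the amino group on C7 makes C9 nucleophilic and that the carbonyl carbon C3 is the electrophile within its reach. It reasoned that C9 should close onto C3 as the leading event and that C3-C4 should let go only afterwards. The forecaster pictured a single saddle with staggered bond changes, so it expected a path in two stages. The forecaster judged the reactant to be the more stable side, since the product was thought to give up conjugation for an allene and an isolated ketone. It reasoned that such a step should put the transition state late. The forecaster thought the four-membered array should be costly, and it expected the amino group to take something off that cost.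

Now we walk the path, and we fix our conventions as we go. For the energies, what follows is electronic energy at B3LYP-D3(BJ)/def2-SVP in the gas phase wherever nothing else is named, with each barrier counted from the minimum at the reactant end of the path. For the bonds, by bond order is meant the Wiberg bond order in the IAO basis.

We look at the two bonds to C3 at the reactant end of the stretch, the one to C9 and the one to C4. There, 1% into the stretch of the path in which the bonds change, the electronic energy at B3LYP-D3(BJ)/def2-SVP in the gas phase stands at 16.1 kcal/mol above the minimum at the reactant end of the path; C3-C9 is 2.44 Å long (bond order 0.06), C3-C4 is 1.53 Å long (0.94).

Next we ask where the top is. For its location, the transition state lies at 54% of the stretch of the path in which the bonds change. On that question of position, the blind forecast that the transition state would be late does not hold: judged by how far the bond changes have come, the transition state is central.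

How high is the top? At the level of the geometry we find a barrier of 58.1 kcal/mol in electronic energy above the minimum at the reactant end of the path at B3LYP-D3(BJ)/def2-SVP in the gas phase. Single points on the same geometries yield a barrier of 60.4 kcal/mol in electronic energy above the minimum at the reactant end of the path at ωB97M-V/def2-TZVP//B3LYP-D3(BJ)/def2-SVP in the gas phase. The blind forecast of 38.0 kcal/mol for the barrier in electronic energy above the minimum at the reactant end of the path at B3LYP-D3(BJ)/def2-SVP in the gas phase lies 20.1 kcal/mol under the calculated value.

Which of the two bonds to C3 has travelled further at the saddle? In the computed bond orders, at the transition state, C3-C9 is further along than C3-C4. We can also pin each bond to its own midpoint: C3-C9 reaches half of its change at 43% of the stretch of the path in which the bonds change, and C3-C4 reaches half of its change at 63% of that stretch. As for the sequence, the blind forecast that C3-C9 would change before C3-C4 along the path holds: along the path C3-C4 lags behind C3-C9. Concerning the shape of the path as a whole, the forecast that the path would run in two stages does not hold: the path runs in one stage.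

What remains is the product end, where we look at the same two distances around C3 once again. At that end, 100% into the stretch of the path in which the bonds change, the electronic energy at B3LYP-D3(BJ)/def2-SVP in the gas phase stands at 29.5 kcal/mol above the minimum at the reactant end of the path; C3-C9 is 1.55 Å long (bond order 0.94), C3-C4 is 2.35 Å long (0.07).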